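`C[C@@H:5]1[CH:2]=[C:9](Br)[CH2:7][S:3]1(=O)=O`

You have two bonds to break here, C5-S3 and C7-S3, and you can read them straight off the drawing: `C[C@@H:5]1[CH:2]=[C:9](Br)[CH2:7][S:3]1(=O)=O>>C/[CH:5]=[CH:2]/[C:9](Br)=[CH2:7].O=[S:3]=O`. The step drawn here, read from left to right, is a cheletropic loss of sulfur dioxide from a 3-sulfolene to a diene. What do you have on the left? A five-membered ring of four carbons and one sulfur, with two oxygens doubly bonded to that sulfur. What sits at the reacting atoms? C5 carries a methyl group and a hydrogen and is a stereocentre as drawn, C7 is a methylene carbon, C9 bears the bromine, and C2 bears a hydrogen. And on the right? Two separate molecules: sulfur dioxide, made up of S3 and its two oxygens, and the open-chain diene, in which the methyl group and C9 stand trans across C5-C2. Which bonds are new? No new link between atoms appears, but C5-C2 rises to a double bond, C9-C7 rises to a double bond, and C2-C9 drops to a single bond. The comparison is of electronic energies in the gas phase; the two levels differ in how the energy is computed, not in the structures: the geometries are those of B3LYP-D3(BJ)/def2-SVP; a reaction energy is the difference between the separate, relaxed molecules of the two sides. This step's reaction energy reads 6.3 kcal/mol at B3LYP-D3(BJ)/def2-SVP and 10.5 kcal/mol at B3LYP-D3(BJ)/def2-TZVP, a shift of +4.2 kcal/mol. Within the class, over 493 counted steps, shifts run from +2.3 kcal/mol to +5.6 kcal/mol in eight cases of ten, with a median of +4.1 kcal/mol; this step, one of those counted, lies inside that span. As to a further step of the class, add 4.1 kcal/mol to the value at B3LYP-D3(BJ)/def2-SVP, and the result estimates that step's reaction energy at B3LYP-D3(BJ)/def2-TZVP, usually to within 1.8 kcal/mol, as far as that span reaches from the median; it is the shift's spread that the margin measures: how near either level comes to the true value is another matter. Worked on this step, 6.3 kcal/mol plus 4.1 kcal/mol makes 10.4 kcal/mol, against 10.5 kcal/mol at B3LYP-D3(BJ)/def2-TZVP, 0.1 kcal/mol away, inside the margin.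

How often such an estimate holds was counted on some computed cases of the class; for further cases it may hold less often.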